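`[CH:1]#[N+:2][NH-:8].C[C:6](C)=[CH2:4]`

Two bonds have to be made in this reaction: C1-C6 forms between the carbon end of a three-atom chain and the substituted carbon of a double bond, and N8-C4 forms between the nitrogen end of that chain and the methylene end of the same double bond. In the same step C1-N2 drops to a double bond and C6-C4 drops to a single bond, and no bond is broken outright. The whole change, as drawn, is `[CH:1]#[N+:2][NH-:8].C[C:6](C)=[CH2:4]>>C[C:6]1(C)[CH:1]=[N:2][NH:8][CH2:4]1`.

The chain is `[CH:1]#[N+:2][NH-:8]`. Its three atoms are bonded in the sequence C1, N2, N8. C1 bears one hydrogen and is triply bonded to N2, which carries a formal positive charge; N8 bears one hydrogen and carries a formal negative charge. The partner is isobutene, `C[C:6](C)=[CH2:4]`. Its double bond joins C6, which bears two methyl groups, to C4, which bears two hydrogens. No reacting atom other than C6 bears a carbon substituent.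

At the transition state the reacting atoms form a ring of five atoms. The product, `C[C:6]1(C)[CH:1]=[N:2][NH:8][CH2:4]1`, is a neutral five-membered ring that runs from C6 through C1, N2, N8 and C4 and back to C6, and neither nitrogen in it carries a formal charge. Both methyl groups remain on C6, which lies between C1 and C4 as a quaternary ring carbon. C1 keeps its hydrogen and is double-bonded to N2. N8 keeps its hydrogen and lies between N2 and C4. C4 is a ring methylene group joined to C6 and N8.

This reaction's class has a card, which rests on 33 reactions of our own computing; each is, as drawn, a 1,3-dipolar cycloaddition of a nitrile imine to an alkene, and has a path that joins its two ends; all of them are computed here along the path that bonds the substituted carbon of the alkene to the carbon end of the dipole, and pair a nitrile imine with a 1,1-disubstituted alkene, allene, a doubly activated cyclic alkene or a doubly activated open-chain alkene. Energies are electronic energies at ωB97M-V/def2-TZVP//B3LYP-D3(BJ)/def2-SVP in the gas phase; a barrier counts from the separated molecules. Eight of ten barriers of the card lie between 3.4 kcal/mol and 11.7 kcal/mol; the median is 7.8 kcal/mol. The card's test on itself: each member is left out in turn and given the median of the others; the mean absolute error is 3.2 kcal/mol, and 39% of the estimates lie within two kcal/mol. The card's estimate for this reaction, made without it, comes to 7.7 kcal/mol. The barrier from the calculation itself is 11.8 kcal/mol. That lies at the upper edge of the span of the card's middle eight tenths. At 4.1 kcal/mol too low, the estimate's miss is larger than the card's mean error of 3.2 kcal/mol. At the saddle point, for C1-C6 eight of ten of the card's reactions have 2.29 Å to 2.45 Å, the card estimates 2.35 Å, and the calculation gives 2.29 Å; for N8-C4 eight of ten of the card's reactions have 2.18 Å to 2.43 Å, the card estimates 2.36 Å, and the calculation gives 2.41 Å. Judged by how far the bond changes have come, the transition state is early.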